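`COC=[C:6]=[O:1].CC(C)[C:4](C)=[C:5]=O`

Bonds to make and break among C4, C5, C6 and O1, all read off this drawing: `COC=[C:6]=[O:1].CC(C)[C:4](C)=[C:5]=O>>CO/C=[C:6]1\[O:1][C:5](=O)[C@:4]1(C)C(C)C`. The step drawn here, read from left to right, is a [2+2] cycloaddition of two ketenes to a 4-alkylidene beta-lactone (the diketene type).

Two bonds have to be made: C4-C6 forms and C5-O1 forms. Nothing is cut apart outright. The other two changes are reductions in bond order: C4-C5 drops to a single bond and C6-O1 drops to a single bond.

Now the molecules. Methoxyketene is a chain of four heavy atoms beyond its methyl: the methoxy oxygen, a methine carbon with one hydrogen, then C6, then O1. C6 is the central ketene carbon, with a double bond to the methine carbon on one side and a double bond to O1 on the other, and it carries no hydrogen. O1 is the terminal oxygen.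

The other ketene is methyl isopropyl ketene. C4 is its substituted end and carries a methyl group and an isopropyl group, with a double bond to C5. C5 is the central ketene carbon, with a double bond to an unlabelled oxygen on its far side. Neither C4 nor C5 carries a hydrogen, and no atom in either molecule has a formal charge.

The pairing is crossed. Methoxyketene reacts across its carbon-oxygen double bond, C6-O1, and the other ketene reacts across its carbon-carbon double bond, C4-C5. The unlabelled carbonyl oxygen on C5 and the double bond from C6 to the methine carbon stand on neither list of changes.

What is new in the product is a ring of four atoms: C4, C5, O1 and C6. C4 now bears methyl, isopropyl, C5 and C6, and is drawn as a stereocentre. C5 is the lactone carbonyl carbon, O1 is the ring oxygen, and C6 carries the exocyclic double bond to the methoxy-bearing carbon, drawn with a defined geometry.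

Both barriers count from the separated molecules, at B3LYP-D3(BJ)/def2-SVP, with geometries and harmonic frequencies of that level, as ideal gases at 298.15 K and 1 atm each; in this class two molecules meet at the saddle point. The Gibbs free energy of activation is the electronic barrier plus the changes in zero-point energy and thermal enthalpy, plus the entropy term, which is minus the temperature times the change in entropy. The barrier goes from 7.9 kcal/mol in electronic energy to 24.2 kcal/mol in free energy: by +16.3 kcal/mol. The entropy term alone comes to +15.3 kcal/mol: at the saddle point two molecules move as one unit, and free motion has turned into vibration. In the 272 reactions counted for this class the median correction is +14.0 kcal/mol, four in five from +13.1 kcal/mol to +14.9 kcal/mol; here it lies over that range. Adding 14.0 kcal/mol to the electronic barrier of each of these reactions gave the one in free energy to within 0.9 kcal/mol in at least four cases in five: the margin to keep. For this reaction the sum is 21.9 kcal/mol, the computed barrier 24.2 kcal/mol: a gap of 2.3 kcal/mol, outside the margin.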